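Take this reaction: `C/[CH:9]=[CH:3]/[CH:6]=[CH:4]\[C:7](Br)=[C:5]=O>>C[C@@H:9]1[CH:3]=[CH:6][CH:4]=[C:7](Br)[C:5]1=O`. What sits at the two atoms that join? You find a methyl group and one hydrogen on C9, at one end of the chain, while C5, at the other end, is the ketene carbon and carries the oxygen. Right next to C5 stands C7, which bears the bromine. As drawn, from left to right, this step is a six-electron ring closure of a dienylketene to a cyclohexa-2,4-dienone. Which bond is new? C5-C9 forms and closes a six-membered carbon ring, in which C9 is now a stereocentre and C5 a ketone carbon. And what happens to the bonds along the chain? C3-C9 drops to a single bond, C6-C3 rises to a double bond, C4-C6 drops to a single bond, C7-C4 rises to a double bond, and C5-C7 drops to a single bond. Geometries from B3LYP-D3(BJ)/def2-SVP; on them electronic energies in the gas phase, barriers from the reactant at its lowest located minimum. -0.4 kcal/mol: by so much this step's barrier moves from M06-2X/def2-TZVP, 9.5 kcal/mol, to ωB97M-V/def2-TZVP, 9.1 kcal/mol. Its class, 115 steps computed alike, has a median of -0.7 kcal/mol for that change, with eight of ten from -1.1 kcal/mol to -0.4 kcal/mol: this step lies at the upper edge of that span. To estimate the barrier at ωB97M-V/def2-TZVP of a next step computed alike, take its barrier at M06-2X/def2-TZVP, add the median of the class and keep 0.4 kcal/mol as allowance; eight of ten or more of the counted steps lay inside. Taken as it is, this step's barrier at M06-2X/def2-TZVP misses the one at ωB97M-V/def2-TZVP by 0.4 kcal/mol; with the median added it reads 8.8 kcal/mol and misses by 0.3 kcal/mol: within the allowance. The 115 steps counted include this step.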